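Notes to self on the ring closure of `C[N-:9][N+:4]#[C:6]C(F)(F)F` with `CN(C)[CH:5]=[CH2:1]`, giving `CN(C)[C@H:5]1[C:6](C(F)(F)F)=[N:4][N:9](C)[CH2:1]1`.

Bonds to make: C6-C5 forms and N9-C1 forms. Nothing is broken outright as drawn. Inside the two partners the multiple bonds give way. C6-N4 is drawn triple in the reactant and double in the ring. C5-C1 drops to a single bond. So the bookkeeping is two new sigma bonds, paid for out of the multiple bonds of the two partners.

Who carries what, read straight off the structures. C6 bears the trifluoromethyl group and is the carbon end of the three-atom unit C6, N4, N9. N9 is the other end; it carries a methyl group and the formal negative charge, while N4 in the middle has the formal positive charge. On the alkene, C5 bears the dimethylamino group and C1 is the methylene end. In the product the substituted carbon C5 sits next to C6, and the methylene C1 is attached to N9. The product ring has five members: C5, C6, N4, N9, C1. At the transition state the reacting atoms form a ring of five atoms as well.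

Questions to carry along the path. Where do the atoms stand at the start of the stretch in which the bonds change, and what has the energy done by then? Where on that stretch does the transition state lie, and how high is it? How far has each of the two new bonds come once the top has been passed? Is there one stage or are there several?

Conventions, so I do not mix things up later: the level is B3LYP-D3(BJ)/def2-SVP in the gas phase and the energies are given in electronic energy, unless something else is named; a barrier is counted from the complex of the two partners. Also, bond orders are Wiberg bond orders in the IAO basis.

Start at the reactant end and look at the two gaps that have to close, one at the carbon end and one at the nitrogen end of the three-atom unit. In the calculation, 2% into the stretch of the path in which the bonds change, the electronic energy at B3LYP-D3(BJ)/def2-SVP in the gas phase stands at 5.3 kcal/mol above the complex of the two partners; C6-C5 is 2.81 Å long (bond order 0.05), N9-C1 is 2.64 Å long (0.06).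

Next thing to locate is the top. According to the computed path, the transition state lies at 29% of the stretch of the path in which the bonds change. On the character of that saddle point, judged by how far the bond changes have come, the transition state is early. As for the form of the profile, the path has a single stage.

Now move past the top and look at the same two contacts again, lengths and bond orders side by side. There, 52% into the stretch of the path in which the bonds change, the electronic energy at B3LYP-D3(BJ)/def2-SVP in the gas phase stands at 1.5 kcal/mol above the complex of the two partners; C6-C5 is 2.33 Å long (bond order 0.44), N9-C1 is 1.87 Å long (0.66).

For each new bond I also want its own midpoint marker. For the carbon-carbon contact, C6-C5 is half changed at 55% of the stretch of the path in which the bonds change. For the nitrogen-carbon contact, N9-C1 is half changed at 42% of that stretch.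

Last, the height of the climb. The path's own level yields a barrier of 9.0 kcal/mol in electronic energy above the complex of the two partners at B3LYP-D3(BJ)/def2-SVP in the gas phase. The single-point refinement on the same geometries comes out as a barrier of 12.4 kcal/mol in electronic energy above the complex of the two partners at ωB97M-V/def2-TZVP//B3LYP-D3(BJ)/def2-SVP in the gas phase.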